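Which bonds change in `O=[C:7]1[CH2:4]/[C:5](=C\c2ccoc2)[O:6]1>>O=[C:7]=[CH2:4].C(c1ccoc1)=[C:5]=[O:6]`, and how high is the barrier of this step?

The bonds C4-C5 and C7-O6 have to break, C4-C7 rises to a double bond, and O6-C5 rises to a double bond. As drawn, from left to right, this step is a [2+2] cycloreversion of a 4-alkylidene beta-lactone to two ketenes.

The reactant is a four-membered ring whose atoms run C7, C4, C5, O6, with O6 closing back onto C7. C7 is a carbonyl carbon: it carries an exocyclic oxygen by a double bond and is bonded to C4 and O6 in the ring. C4 is a methylene carbon with two hydrogens, and it lies between C7 and C5. C5 bears no hydrogen; it is bonded to C4 and O6 in the ring and carries an exocyclic carbon-carbon double bond. The outer carbon of that double bond has one hydrogen and a furan ring, attached through the furan carbon next but one to the furan oxygen. O6 is the ring oxygen of the ester and also the oxygen on the alkene carbon C5. The two ring bonds that break, C4-C5 and C7-O6, share no atom, and the same is true of the two ring bonds that remain, C4-C7 and O6-C5. The furan ring holds no labelled atom and stands the same on both sides of the arrow. Every species is neutral.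

In `[CH2:4]=[C:7]=O`, the new double bond joins C4, still bearing its two hydrogens, to C7, still bearing its carbonyl oxygen. In `[O:6]=[C:5]=Cc1ccoc1`, C5 now has double bonds to O6 and to the outer alkene carbon, which bears the hydrogen and the furan ring at the end of this second ketene.

Both barriers are electronic energies in the gas phase, counted from the reactant at its lowest located minimum, on geometries from B3LYP-D3(BJ)/def2-SVP. At B3LYP-D3(BJ)/def2-SVP this step's barrier is 49.2 kcal/mol, at B3LYP-D3(BJ)/def2-TZVP 44.9 kcal/mol: a move by -4.3 kcal/mol. For that change the class's median is -4.1 kcal/mol over 42 steps computed alike; eight of ten lie between -4.5 kcal/mol and -3.4 kcal/mol; this step lies inside that span. In eight of ten or more of these steps the class's median, added to the barrier at B3LYP-D3(BJ)/def2-SVP, gave the barrier at B3LYP-D3(BJ)/def2-TZVP to within 0.7 kcal/mol: on a next step of the class computed alike allow for that much. For this step too the sum came within the allowance: 45.1 kcal/mol, 0.2 kcal/mol from its barrier at B3LYP-D3(BJ)/def2-TZVP; taken as it is, the barrier at B3LYP-D3(BJ)/def2-SVP misses that at B3LYP-D3(BJ)/def2-TZVP by 4.3 kcal/mol; this step is itself among the 42 steps counted.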